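Notes on one step, starting from a cobalt hydride with an alkene on the metal: `[CoH:3]<-1(<-[P:5](c2ccccc2)(C)C)(<-[C-]#[O+])(<-[C-:6]#[O+])<-[CH2:1]=[CH:4]1[C@H](CCC(OC)=O)NC(C1CCNCC1)=O>>[Co:3](<-[C-:6]#[O+])(<-[P:5](C)(c1ccccc1)C)(<-[C-]#[O+])[C@H:4]([CH3:1])[C@H](CCC(OC)=O)NC(C1CCNCC1)=O`. C1-H3 forms, and Co3-H3 and Co3-C1 pass into an agostic contact. What happens here is a hydride shift from cobalt to the end carbon of a bound alkene. In the starting complex Co3 bears dimethylphenylphosphine and two carbon monoxide ligands. The source of both geometries and energies is a neural network potential, OrbMol v2; OrbMol v2 approximates ωB97M-V/def2-TZVPD, and a small network trained at this level on similar steps corrected geometries and energies alike. The alkene is C1-C4, and C4 carries a carbon bearing a chain that ends in a methyl ester, plus an amide with a piperidine ring at its far end. On Co3, P5 starts beside H3, and at the end it still stands beside H3. The complex was taken as a singlet throughout.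

The forecaster saw the structures, the type of step, the method and a remark on the start, but no number. The forecaster reasoned that the phosphine, a strong donor, made H3 more hydridic and pushed electrons back into the alkene, which held the alkene more firmly than in an all-carbonyl complex and added to the insertion cost. It judged that the alkene first had to turn until C1 came up to H3, that this turn belonged to the climb, and that P5 beside H3 added some crowding. It also expected the amide-bearing group on C4 to crowd the metal as C4 became a full sigma-bonded carbon, and it settled on a moderate barrier instead of the very low one of a bare hydride olefin. For the product, the forecaster reasoned that the electron-poor cobalt could take a carbon-hydrogen bond of the new methyl group as an agostic contact, with weak contacts from the chain as well. It judged that the new C1-H3 and Co3-C4 bonds largely paid for the lost alkene hold and the lost Co3-H3 bond, and it expected a step slightly uphill. At the saddle point it expected a tight ring-like arrangement, with H3 still close to cobalt and C1-H3 still long.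

Now the calculation. Barriers are counted from the first minimum, in gas-phase electronic energy. The climb comes out as a barrier of 6.8 kcal/mol. A single initial conformer underlies the barrier. The guess for the barrier, 12.0 kcal/mol, proved 5.2 kcal/mol too high. The second minimum sits 3.9 kcal/mol below the first, and the forecast of 3.0 kcal/mol for end minus start proved 6.9 kcal/mol too high.

Where is the moving hydrogen at the top? C1-H3 runs from 1.64 Å at the transition state to 1.17 Å in the product form. The forecast of 1.65 Å for C1-H3 at the transition state turned out 0.01 Å too long. Co3-H3 comes to 1.49 Å at the transition state, against 1.47 Å in the reactant form and 1.74 Å in the product form. The forecast of 1.50 Å for Co3-H3 in the transition structure was 0.01 Å too long. Co3-C1 is 2.06 Å in the reactant form, 2.09 Å at the saddle point and 2.20 Å in the product form. The alkene starts turned across the bond from Co3 to H3 and has not fully lined up at the saddle point. At the end H3 and C1 are held by Co3 in an agostic contact, which the drawing leaves out.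

Limits to keep in mind: forms with the ligands rearranged were not computed, and no other reactive group of the molecule was examined. Electronic energies hold no zero-point energy, while a hydrogen moves in this step. The drawing fixed which carbon ends on cobalt, and the calculation did not choose it.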